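Four bonds have to change in `O=[c:5]1[o:3][n:2][c:1](-[c:8]2ccc(Cl)s2)[o:4]1>>O=[C:5]=[O:3].Clc1cc[c:8]([N:2]=[C:1]=[O:4])s1`: C8-N2 is the new bond, while C8-C1, N2-O3 and C5-O4 are lost.

The step drawn here, read from left to right, is a loss of carbon dioxide from a dioxazolone to an isocyanate (the Lossen type).

What stands on the left? One molecule, `O=[c:5]1[o:3][n:2][c:1](-[c:8]2ccc(Cl)s2)[o:4]1`, built on a five-membered ring that runs C1, N2, O3, C5, O4 and closes back on C1. C5 is a carbonyl carbon, and its carbonyl oxygen stands outside the ring.

What sits at C1? A thiophene, bound through C8, one of the two ring carbons next to the sulfur. The other carbon next to that sulfur bears a chlorine.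

How does the five-membered ring come apart? Two of the lost bonds lie in it and cut it into two fragments: one holds C5 and O3, the other N2, C1 and O4. The third lost bond lies outside the ring and joined C8 to C1.

What stands on the right? Two molecules. The fragment of C5 and O3, with the carbonyl oxygen, is `O=[C:5]=[O:3]`, carbon dioxide, and O3-C5 rises to a double bond. The other fragment, now on the thiophene at C8 through N2, is `[O:4]=[C:1]=[N:2][c:8]1ccc(Cl)s1`, the isocyanate, and C1-O4 rises to a double bond.

Both reaction energies are taken between the separate, relaxed molecules of the two sides, the reactant side's energy being taken off the product side's; the level is B3LYP-D3(BJ)/def2-SVP in the gas phase, for geometries and harmonic frequencies too; the class is one in which one molecule becomes two; each species counts as an ideal gas at 1 atm, 298.15 K.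

The electronic reaction energy of this step, -39.3 kcal/mol, becomes -53.5 kcal/mol in free energy: the correction amounts to -14.2 kcal/mol.

By itself the entropy term is -12.7 kcal/mol: each of the two products has translation and rotation of its own, where the one reactant had a single share; zero-point energy and thermal enthalpy make up the other -1.5 kcal/mol of the correction.

Taking every class together, over 8,144 computed steps in which one molecule becomes two, none larger than 24 non-hydrogen atoms, the median of the corrections is -15.1 kcal/mol and four in five fall between -17.1 kcal/mol and -13.3 kcal/mol; for a step whose class is not counted, that gives: electronic reaction energy less 15.1 kcal/mol, margin 2.0 kcal/mol. That margin comes from the steps counted, most of which lose a small molecule, and does not hold for every class: many steps that split a molecule take off about 18 kcal/mol.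

Set apart as this class, 256 counted steps show a median correction of -14.1 kcal/mol, with -14.6 kcal/mol to -13.7 kcal/mol for four in five; this step lies inside that range.

To estimate the reaction energy in free energy of a further step of this class, take 14.1 kcal/mol off its electronic reaction energy and allow 0.5 kcal/mol, that range's farthest reach from its median; it is the correction's spread that the margin measures: how accurate the reaction energy is at this level is another matter.

On this step the coarser rule gives -54.4 kcal/mol against -53.5 kcal/mol computed: 0.9 kcal/mol apart, inside the coarser rule's margin of 2.0 kcal/mol.

By the class's median, -39.3 kcal/mol less 14.1 kcal/mol, the estimate for this step is -53.4 kcal/mol: a gap of 0.1 kcal/mol to the computed -53.5 kcal/mol, inside the class's margin of 0.5 kcal/mol; on this step the class's rule is the closer of the two.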